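In the reaction `O=[S@@:2](C1OCCO1)[O:3][CH2:9][C:7]#[CH:5]>>O=[S@:2](C1OCCO1)([CH:5]=[C:7]=[CH2:9])=[O:3]`, the sulfur atom S2 of the reactant carries three groups: a doubly bonded oxygen atom, the singly bonded oxygen O3, and a saturated five-membered ring of three carbon atoms and two oxygen atoms, attached through the ring carbon that lies between the two ring oxygens. As drawn, from left to right, this step is a [2,3] rearrangement of a propargyl sulfinate to an allenyl sulfone. In the reactant, O3 links S2 to the methylene carbon C9. C9 is bonded to C7, and C7 shares a triple bond with C5, a terminal carbon bearing one hydrogen. The product is an isomer of the reactant, and neither molecule has a formal charge. Its sulfur S2 carries two doubly bonded oxygen atoms, the ring carbon and the allenyl carbon C5. In that allenyl group, C5 bears one hydrogen and is doubly bonded to C7, and C7 is also doubly bonded to the methylene end C9. The bond C5-S2 is new on the product side. The bond C9-O3 is gone, which leaves O3 bonded to sulfur alone. C7-C9 rises to a double bond, and O3-S2 rises to a double bond. C5-C7, triple in the reactant, is drawn as a double bond in the product. A reaction energy is the difference between the reactant and the product, each at its lowest located minimum; electronic energies in the gas phase are used throughout; only the level of the energy changes: the geometries are those of B3LYP-D3(BJ)/def2-SVP. For this step the calculation gives a reaction energy of 0.2 kcal/mol at B3LYP/def2-SVP and of -0.2 kcal/mol at B3LYP-D3(BJ)/def2-SVP: a shift of -0.4 kcal/mol; the reaction energy's sign turns between the two levels. Within the class, over 78 counted steps, the shift has a median of -2.6 kcal/mol, eight of ten from -4.3 kcal/mol to -0.1 kcal/mol; this step is among those counted and lies inside that span. On a further step of the class, its reaction energy at B3LYP/def2-SVP less 2.6 kcal/mol stands for the one at B3LYP-D3(BJ)/def2-SVP, allowing 2.5 kcal/mol (how far the span above reaches from its median); what the margin covers is the shift's spread among the counted steps, not the error of either level. This step by the rule: 0.2 kcal/mol less 2.6 kcal/mol comes to -2.4 kcal/mol; the value computed at B3LYP-D3(BJ)/def2-SVP is -0.2 kcal/mol; 2.2 kcal/mol apart, inside the margin. A basis as small as def2-SVP describes oxidised sulfur poorly. With the geometries unchanged, a better level, ωB97M-V/def2-TZVP, gives this step a reaction energy of -12.9 kcal/mol.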